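In `C[CH:9]=[N+:7]=[N-:1].C1COC([C:2]#[N:5])O1>>C[C@@H:9]1[N:7]=[N:1][N:5]=[C:2]1C1OCCO1`, a methyl group and a single hydrogen sit on C9, the carbon end of the diazo unit, and C2, the nitrile carbon, is bonded to a ring carbon that also holds two oxygens and a hydrogen. As drawn, from left to right, this step is a 1,3-dipolar cycloaddition of a diazo compound to a nitrile. On the left stand two separate molecules. The first is a small diazo compound: a chain C9, N7, N1, with a formal plus charge on the central N7 and a formal minus charge on the terminal N1. The second is a nitrile, with its triple bond between C2 and N5. Its cyano group hangs on a saturated five-membered ring of three carbons and two oxygens, and the carbon that carries it lies between the two oxygens. On the right stands one molecule with no formal charges. Two new bonds are drawn: C9-C2 forms between the two carbons, and N1-N5 forms between the end nitrogen of the diazo unit and the nitrile nitrogen. C9-N7 drops to a single bond. C2-N5 drops to a double bond. Every pair of atoms bonded on the left is still bonded on the right. The new ring runs from C9 through N7, N1 and N5 to C2 and closes back on C9. C9 now has four different neighbours: the methyl group, its hydrogen, N7 and C2. On the product side C2 bears the ring with the two oxygens. Reaction energies are differences between the separate, relaxed molecules of the two sides; both levels are run on one set of geometries, from B3LYP-D3(BJ)/def2-SVP; the energies are electronic, in the gas phase. This step's reaction energy reads -10.4 kcal/mol at B3LYP/def2-SVP and -16.9 kcal/mol at B3LYP-D3(BJ)/def2-SVP; that is a shift of -6.5 kcal/mol. Over 63 counted steps of this class, the same change of level shifts the reaction energy by -6.5 kcal/mol in the median, by -8.5 kcal/mol to -5.0 kcal/mol in eight of ten; among those counted, this step lies inside that span. As to a further step of the class, take 6.5 kcal/mol off the value at B3LYP/def2-SVP, and the result estimates its reaction energy at B3LYP-D3(BJ)/def2-SVP, with a margin of 2.0 kcal/mol, that span's farthest reach from its median; the margin is on the shift between the two levels alone, not on how accurate either level is. Worked on this step, -10.4 kcal/mol less 6.5 kcal/mol makes -16.9 kcal/mol: the value at B3LYP-D3(BJ)/def2-SVP, to the tenth.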